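Question: for the addition of `C[C:6](Cl)=[C:1]=O` to `[CH:9]1=[CH:2]C1`, how does the calculated barrier depend on the level of theory used for the energy?

Answer. The bonds to be made are C6-C9 and C1-C2, and both are new bonds between the two molecules. C6 is the carbon of `C[C:6](Cl)=[C:1]=O` that bears the methyl group and the chlorine, and C1 is the carbonyl carbon next to it. C2 and C9 are the two doubly bonded carbons in the three-membered ring of `C1[CH:2]=[CH:9]1`. C6-C1 drops to a single bond, and C2-C9 drops to a single bond as well. C6 is joined to C1 and C2 to C9, so the two new bonds close a four-membered ring, which shares the edge C2-C9 with the three-membered ring in the product `C[C@@:6]1(Cl)[C:1](=O)[C@@H:2]2C[C@H:9]12`. The whole change reads `C[C:6](Cl)=[C:1]=O.C1[CH:2]=[CH:9]1>>C[C@@:6]1(Cl)[C:1](=O)[C@@H:2]2C[C@H:9]12`.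

The saddle point and the minima on both sides were optimised at B3LYP-D3(BJ)/def2-SVP in the gas phase, and every other level is a single point on those geometries. How high is the barrier, and what does each change of level do to it? As a convention, energies are given in electronic energy at B3LYP-D3(BJ)/def2-SVP in the gas phase, unless something else is named, and a barrier is counted from the separated molecules.

The shifts come before the barriers themselves, beginning with the levels that keep the name of the geometry's own level and change only the basis set. In electronic energy in the gas phase, the change from B3LYP-D3(BJ)/def2-SVP to B3LYP-D3(BJ)/6-31G(d)//B3LYP-D3(BJ)/def2-SVP lowers the barrier, counted from the separated molecules, by 1.5 kcal/mol. For the second of these levels, in electronic energy in the gas phase, the change from B3LYP-D3(BJ)/def2-SVP to B3LYP-D3(BJ)/def2-TZVP//B3LYP-D3(BJ)/def2-SVP raises the barrier, counted from the separated molecules, by 2.1 kcal/mol.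

Next come the two levels of the second family of names. In electronic energy in the gas phase, the change from B3LYP-D3(BJ)/def2-SVP to M06-2X/6-31G(d)//B3LYP-D3(BJ)/def2-SVP raises the barrier, counted from the separated molecules, by 1.9 kcal/mol. With the other basis set of this family, in electronic energy in the gas phase, the change from B3LYP-D3(BJ)/def2-SVP to M06-2X/def2-TZVP//B3LYP-D3(BJ)/def2-SVP raises the barrier, counted from the separated molecules, by 4.5 kcal/mol.

One level remains. In electronic energy in the gas phase, the change from B3LYP-D3(BJ)/def2-SVP to ωB97M-V/def2-TZVP//B3LYP-D3(BJ)/def2-SVP raises the barrier, counted from the separated molecules, by 4.9 kcal/mol.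

What are the barriers themselves, taken in the same order of levels? For this saddle point, on the geometries optimised at B3LYP-D3(BJ)/def2-SVP, the saddle point's and those of the minima on both sides, the barrier in electronic energy above the separated molecules in the gas phase comes to 9.2 kcal/mol at B3LYP-D3(BJ)/def2-SVP, 7.7 kcal/mol at B3LYP-D3(BJ)/6-31G(d), 11.3 kcal/mol at B3LYP-D3(BJ)/def2-TZVP, 11.1 kcal/mol at M06-2X/6-31G(d), 13.7 kcal/mol at M06-2X/def2-TZVP and 14.1 kcal/mol at ωB97M-V/def2-TZVP.

What does the step release between the two sides? At the geometry's own level the calculation finds a reaction energy of -63.6 kcal/mol in electronic energy between the separate, relaxed molecules of the two sides at B3LYP-D3(BJ)/def2-SVP in the gas phase. The two further levels of the same name yield a reaction energy of -65.2 kcal/mol in electronic energy between the separate, relaxed molecules of the two sides at B3LYP-D3(BJ)/6-31G(d)//B3LYP-D3(BJ)/def2-SVP in the gas phase and a reaction energy of -57.7 kcal/mol in electronic energy between the separate, relaxed molecules of the two sides at B3LYP-D3(BJ)/def2-TZVP//B3LYP-D3(BJ)/def2-SVP in the gas phase. The second family comes to a reaction energy of -67.7 kcal/mol in electronic energy between the separate, relaxed molecules of the two sides at M06-2X/6-31G(d)//B3LYP-D3(BJ)/def2-SVP in the gas phase and a reaction energy of -61.3 kcal/mol in electronic energy between the separate, relaxed molecules of the two sides at M06-2X/def2-TZVP//B3LYP-D3(BJ)/def2-SVP in the gas phase. The remaining single point has a reaction energy of -64.4 kcal/mol in electronic energy between the separate, relaxed molecules of the two sides at ωB97M-V/def2-TZVP//B3LYP-D3(BJ)/def2-SVP in the gas phase.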